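`O=[C:9]=[CH:3]Cl.C1C[CH:5]=[CH:6]O1`

C3-C5 and C9-C6: where do you find these two in `O=[C:9]=[CH:3]Cl.C1C[CH:5]=[CH:6]O1>>O=[C:9]1[C@H:3](Cl)[C@H:5]2CCO[C@@H:6]12`? As drawn, from left to right, this step is a [2+2] cycloaddition of a ketene with an alkene to a cyclobutanone. What do you have on the left? Two molecules. The ketene is a chain of oxygen, C9 and C3 joined by double bonds, and C3 bears a chlorine atom and a hydrogen atom. The alkene is a five-membered ring of four carbons and one oxygen. Its double bond joins C5 and C6; the ring oxygen sits on C6, and a methylene group of the ring sits on C5. And on the right? One molecule, a four-membered ring fused to the five-membered ring. The two rings share the bond between C5 and C6. What is new on the product side? C3-C5 forms, and C9-C6 forms. What is gone? C3-C9 drops to a single bond, and C6-C5 drops to a single bond. The drawing gives C3, C5 and C6 each a defined configuration. Throughout this class two molecules become one; the level is B3LYP-D3(BJ)/def2-SVP in the gas phase, for geometries and harmonic frequencies too; each reaction energy is the difference between the separate, relaxed molecules of the two sides: what the product side has, less what the reactant side has. This step's reaction energy: -30.5 kcal/mol in electronic energy, -26.5 kcal/mol with zero-point energy; the correction is +4.0 kcal/mol. Joining two molecules into one turns part of their free motion into vibrations; each vibration holds zero-point energy even at absolute zero, and the product side carries more of that energy. Over all 22,029 computed steps in which two molecules become one, whatever their class, none larger than 28 non-hydrogen atoms, the median correction is +4.5 kcal/mol, four in five from +3.4 kcal/mol to +5.6 kcal/mol; for a step whose class is not counted, that gives: electronic reaction energy plus 4.5 kcal/mol, margin 1.1 kcal/mol. That margin comes from the classes counted, most of them cycloadditions, and holds less often outside them. Within the class, over 85 counted steps, the correction has its median at +4.1 kcal/mol; +3.5 kcal/mol to +5.0 kcal/mol holds four of five; the step told here stands inside that range. The finer rule puts the reaction energy with zero-point energy of a further step of the class at its electronic reaction energy plus 4.1 kcal/mol, margin 0.9 kcal/mol (how far that range reaches from its median); it is the correction's spread that the margin measures: how accurate the reaction energy is at this level is another matter. For this step the coarser estimate is -26.0 kcal/mol, the computed value -26.5 kcal/mol: 0.5 kcal/mol away, inside the coarser rule's margin of 1.1 kcal/mol. With the class known, -30.5 kcal/mol plus 4.1 kcal/mol comes to -26.4 kcal/mol, which leaves 0.1 kcal/mol to the computed -26.5 kcal/mol, inside the class's margin of 0.9 kcal/mol; of the two the class's rule lands nearer.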